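Read from the drawn structures, `C[C:5]#[N+:6][O-:1]` carries a methyl group on C5, which is triply bonded to the positively charged N6, and N6 in turn bears the negatively charged O1. Its partner `C[C:4]1=[CH:8]CCC1=O` is a ring of five carbons with a ketone. C4 holds a methyl group and sits next to the carbonyl carbon, while C8 holds one hydrogen and is joined to a methylene group. In the product `C[C:5]1=[N:6][O:1][C@@H:8]2CCC(=O)[C@:4]12C` two new bonds appear: C5-C4 forms and O1-C8 forms. The C5-N6 triple bond becomes a double bond, the C4-C8 bond drops to a single bond, and C4 becomes a quaternary centre shared by both rings of the product.

At the saddle point the reacting atoms C5, N6, O1, C8 and C4 form a ring of five atoms. What remains open is a matter of energy. How high does this saddle point lie above the two separate molecules? How far does that height depend on the level chosen for the energy, when the saddle point and the minima on both sides are kept as optimised at the geometry's own level and every other level is a single point on them?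

The convention for what comes next is this: the level is B3LYP-D3(BJ)/def2-SVP in the gas phase and the energies are given in electronic energy, unless something else is named; a barrier is counted from the separated molecules. At the geometry's own level the step has a 7.4 kcal/mol barrier in electronic energy above the separated molecules at B3LYP-D3(BJ)/def2-SVP in the gas phase. The accompanying energy balance is a reaction energy in electronic energy between the separate, relaxed molecules of the two sides at B3LYP-D3(BJ)/def2-SVP in the gas phase that comes to -37.9 kcal/mol.

The next level to consider keeps a related name. The single points yield a 15.0 kcal/mol barrier in electronic energy above the separated molecules at B3LYP/6-31G(d)//B3LYP-D3(BJ)/def2-SVP in the gas phase. Stated as a difference, in electronic energy in the gas phase, the change from B3LYP-D3(BJ)/def2-SVP to B3LYP/6-31G(d)//B3LYP-D3(BJ)/def2-SVP raises the barrier, counted from the separated molecules, by 7.6 kcal/mol. For the whole step this level returns a reaction energy in electronic energy between the separate, relaxed molecules of the two sides at B3LYP/6-31G(d)//B3LYP-D3(BJ)/def2-SVP in the gas phase that comes to -32.8 kcal/mol.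

Two further levels share another name and differ in basis set. With the basis set of the geometry, the result is an 11.0 kcal/mol barrier in electronic energy above the separated molecules at ωB97X-D/def2-SVP//B3LYP-D3(BJ)/def2-SVP in the gas phase. Here in electronic energy in the gas phase, the change from B3LYP-D3(BJ)/def2-SVP to ωB97X-D/def2-SVP//B3LYP-D3(BJ)/def2-SVP raises the barrier, counted from the separated molecules, by 3.6 kcal/mol. The product side gives a reaction energy in electronic energy between the separate, relaxed molecules of the two sides at ωB97X-D/def2-SVP//B3LYP-D3(BJ)/def2-SVP in the gas phase that comes to -44.3 kcal/mol.

The remaining level provides a 12.3 kcal/mol barrier in electronic energy above the separated molecules at ωB97X-D/6-311+G(d,p)//B3LYP-D3(BJ)/def2-SVP in the gas phase. Its energy balance is a reaction energy in electronic energy between the separate, relaxed molecules of the two sides at ωB97X-D/6-311+G(d,p)//B3LYP-D3(BJ)/def2-SVP in the gas phase that comes to -41.9 kcal/mol. Against the geometry's own level, in electronic energy in the gas phase, the change from B3LYP-D3(BJ)/def2-SVP to ωB97X-D/6-311+G(d,p)//B3LYP-D3(BJ)/def2-SVP raises the barrier, counted from the separated molecules, by 5.0 kcal/mol.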